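Reading the reactant `C/[N:6]=[C:8](\c1cccc(Cl)c1)[N:4]=[N+:5]=[N-:9]` straight off the drawing: the methyl group sits on N6, and N6 carries a double bond to C8. C8 holds two further substituents, a meta-chlorophenyl ring and the azide chain, which is attached through N4. The chain runs N4, N5, N9, with double bonds drawn between neighbours, a formal plus charge on N5 and a formal minus charge on N9, so the molecule is neutral overall. The chlorine stands on the aryl ring, meta to the carbon bonded to C8, and it is outside the set of reacting atoms. None of N6, C8, N4, N5 or N9 carries a hydrogen.

Whole change in one line, for later: `C/[N:6]=[C:8](\c1cccc(Cl)c1)[N:4]=[N+:5]=[N-:9]>>C[n:6]1[c:8](-c2cccc(Cl)c2)[n:4][n:5][n:9]1`. One molecule goes in, one comes out, with the same atoms; nothing leaves and nothing is added.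

What happens at the atoms: the free end of the azide chain, N9, reaches N6, and the new N6-N9 bond forms. This is the one bond drawn as new, and no bond breaks. In the same step N6-C8 and N4-N5 drop to single bonds and C8-N4 gains double-bond character.

The product is `C[n:6]1[n:9][n:5][n:4][c:8]1-c1cccc(Cl)c1`, a tetrazole: a five-membered ring of four nitrogens and one carbon. Going round it: N6, C8, N4, N5, N9, and back to N6. The methyl group stays on N6, now a ring nitrogen bonded to both C8 and N9. The meta-chlorophenyl ring stays on C8, the one carbon of the ring, so the two groups end up on neighbouring ring atoms. N4, N5 and N9 carry no substituent, and the formal charges of the azide chain are gone from the drawing.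

For this reaction's class there is a card, counted over 34 reactions that we computed ourselves; as drawn, each is an azide-tetrazole ring closure, and each has a path that joins its two ends; all of them start from an N-methylimidoyl azide. A barrier counts from the minimum at the reactant end of the path; all energies are electronic, at ωB97M-V/def2-TZVP//B3LYP-D3(BJ)/def2-SVP in the gas phase. From 13.6 kcal/mol to 14.0 kcal/mol run the middle eight tenths of the card's barriers; the median of all is 13.8 kcal/mol. The card's test on itself: each member is left out in turn and given the median of the others; the mean absolute error is 0.2 kcal/mol, and 100% of the estimates lie within two kcal/mol. This reaction's own estimate, made without it, is 13.8 kcal/mol. Its calculated barrier is 13.8 kcal/mol. That lies inside the span of the card's middle eight tenths. The estimate came out exactly right, to the tenth; the card's mean error is 0.2 kcal/mol. At the saddle point, N6-N9: between 2.18 Å and 2.20 Å in eight of ten of the card's reactions, 2.19 Å by the card's estimate, 2.19 Å in the calculation. By how far its bonds have changed, this is an early transition state.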